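A: Start with what the forecaster could see. It had the two drawn structures, `C[C:6]1=[CH:1][CH:4]1[N:3](O)O` and `CC1(N(O)O)C=C1`, the list of bonds that change, and the method and medium. It saw no energy, no length and no bond order from the calculation.

B: And what do the drawings say by themselves?

A: A three-membered carbon ring with one double bond. In the reactant the methyl group stands on C6, and the nitrogen with its two hydroxyl groups stands on C4. C4-N3 breaks and N3-C6 forms. C6-C1 drops to a single bond and C4-C1 rises to a double bond. In the product the methyl group and the nitrogen share C6.

B: How did the forecaster get from there to a barrier?

A: The forecaster pictured a bridged arrangement, with the nitrogen between its old carbon and its new one. It reasoned that the nitrogen lone pair could begin to bind the new carbon while the old bond stretched. The forecaster thought the two hydroxyl groups would make that lone pair less available, and that this would add to the cost. It expected a slight help from the methyl group, which should steady positive character on its carbon. The forecaster judged that parting one bond to nitrogen with the other only partly made should still be costly.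

B: And the place of the transition state?

A: The forecaster reasoned that a methyl group on a double bond should be a mild advantage to the reactant. It expected an energy change close to nothing, slightly against the product. From that the forecaster inferred a central transition state, and it guessed that the breaking bond would be a little longer than the forming one.

B: Then the geometry. What are the ordinary bond lengths at the two ends?

A: The optimised structures have C4-N3 measuring 1.46 Å at the reactant end of the path and N3-C6 measuring 1.47 Å at the product end of the path.

B: And the forming bond at the saddle point?

A: There the calculation finds N3-C6 measuring 2.08 Å at the transition state. The forecast of 2.00 Å for N3-C6 was 0.08 Å too short, which counts as a hit.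

B: The breaking one?

A: The same structure shows C4-N3 measuring 2.07 Å. On this second distance, the forecast of 2.05 Å for C4-N3 was 0.02 Å too short, which counts as a hit.

B: How far have the two bonds come?

A: A convention before that: the bond orders are of Wiberg's kind, in the IAO basis and the charges are IAO charges, at B3LYP-D3(BJ)/def2-SVP. Then N3-C6 has made 36% of its change in bond order at the transition state, and C4-N3 has made 61% of its change in bond order. The two forming and breaking bonds have made 49% of their change in bond order on average. The blind forecast that the transition state would be central holds: the transition state is central.

B: What do the ring bonds show there?

A: Computed at that point are a C6-C1 bond order of 1.33 at the transition state and a C4-C1 bond order of 1.37.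

B: Now the energies. How are they counted?

A: Throughout, energies are given in electronic energy at ωB97M-V/def2-TZVP//B3LYP-D3(BJ)/def2-SVP in the gas phase, unless something else is named, and a barrier is counted from the minimum at the reactant end of the path. The two minima are separated by a reaction energy of 4.8 kcal/mol in electronic energy between the minima at the two ends of the path at ωB97M-V/def2-TZVP//B3LYP-D3(BJ)/def2-SVP in the gas phase. At this level the product lies further above the reactant than the forecaster expected.

B: How high is the climb?

A: The shift has a 63.3 kcal/mol barrier in electronic energy above the minimum at the reactant end of the path at ωB97M-V/def2-TZVP//B3LYP-D3(BJ)/def2-SVP in the gas phase. As to that height, the blind forecast of 42.0 kcal/mol for the barrier in electronic energy above the minimum at the reactant end of the path at ωB97M-V/def2-TZVP//B3LYP-D3(BJ)/def2-SVP in the gas phase was 21.3 kcal/mol too low.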